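Look at the two sides of this reaction, `C[NH:3][C:2](=O)[CH:9](N)O>>N[CH2:9]O.C[N:3]=[C:2]=O`, the way a forecaster who has only the drawings looks at them. Its first thought was that the reacting atoms would have to close a very small cycle. The forecaster reasoned that H3 would have to pass from N3 to C9 through an arrangement in which both of its partial bonds should be badly bent. It thought that a hydrogen shift of this kind should be among the costliest steps a closed-shell molecule can take, and that the cleavage of a strong carbon-carbon bond should add to the price.

What did it make of the electrons? The forecaster pictured the lone pair on N3 pushing toward C2, and it pictured H3 leaving as a proton. In the forecaster's view the pair of the breaking C9-C2 bond would be what catches that proton. It reasoned that C9 should therefore carry carbanion-like character at the top of the path. The forecaster argued that the amino group and the hydroxyl group on C9 would make such a charge uncomfortable. It also thought that the amide would give up its conjugation on the way. From all this the forecaster concluded that the barrier should be pushed upward and that the transition state should come late. It expected H3 to be shared, yet to lie closer to C9 than to N3.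

Before you see any number, read the drawings yourself. The reactant `C[NH:3][C:2](=O)[CH:9](N)O` carries H3 on N3. N3 is bonded to the carbonyl carbon C2, and C2 is bonded to C9, the carbon with the amino and hydroxyl groups. On the product side you find `N[CH2:9]O` and `C[N:3]=[C:2]=O`. C9-H3 forms, N3-H3 breaks, C9-C2 breaks, and N3-C2 rises to a double bond. The reacting atoms N3, H3, C9 and C2 form a ring of four atoms at the transition state.

Now to the calculation, and we begin with geometry. Where does H3 start? The optimised reactant has N3-H3 at 1.02 Å at the reactant end of the path and C9-C2 at 1.54 Å. Where is H3 at the saddle point, seen from the carbon that receives it? The calculation finds C9-H3 at 1.42 Å at the transition state. The forecast of 1.40 Å for C9-H3 is 0.02 Å shorter than the calculated value and counts as a hit. And seen from the nitrogen? There the structure shows N3-H3 at 1.40 Å. On this second distance, the forecast of 1.30 Å for N3-H3 is 0.10 Å shorter than the calculated value and counts as a hit. The carbon-carbon bond of the ring stands with C9-C2 at 2.00 Å.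

How high is the climb? A word on conventions comes in here: barriers are counted from the minimum at the reactant end of the path; unless something else is named they are given in electronic energy, in the gas phase, at ωB97M-V/def2-TZVP//B3LYP-D3(BJ)/def2-SVP. You can check how the answer depends on the functional, for keeping the structures of the saddle point and of the minima on both sides as B3LYP-D3(BJ)/def2-SVP gave them, the barrier in electronic energy above the minimum at the reactant end of the path in the gas phase is 94.1 kcal/mol at B3LYP-D3(BJ)/def2-SVP, 95.1 kcal/mol at M06-2X/def2-TZVP and 96.0 kcal/mol at ωB97M-V/def2-TZVP. As to the height, the blind forecast of 70.0 kcal/mol for the barrier in electronic energy above the minimum at the reactant end of the path at ωB97M-V/def2-TZVP//B3LYP-D3(BJ)/def2-SVP in the gas phase lies 26.0 kcal/mol under the calculated value.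

One question is left: where along the path does the saddle point sit? You need a yardstick for that, and here by bond order is meant the Wiberg bond order in the IAO basis, by charge the IAO charge, at B3LYP-D3(BJ)/def2-SVP. Take the bonds one at a time. For the hydrogen's old bond, N3-H3 has made 68% of its change in bond order at the transition state. For the bond between the two carbons, C9-C2 has made 57% of its change in bond order. For the new bond to carbon, C9-H3 has made 29% of its change in bond order. Over the whole set, the three forming and breaking bonds have made 51% of their change in bond order on average. The blind forecast that the transition state would be late does not hold: the saddle point is central.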